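Which bonds have to be made and broken, named by their atom labels, in `Fc1ccc([C:4]#[N+:7][CH2-:2])cc1.N#CC[N:1]=[CH2:6]>>N#CC[N:1]1[CH2:2][N:7]=[C:4](c2ccc(F)cc2)[CH2:6]1`?

The step drawn here, read from left to right, is a 1,3-dipolar cycloaddition of a nitrile ylide to an imine.

Two bonds form, C4-C6 and C2-N1, and each joins one end of the ylide to one end of the imine. No pair of atoms bonded on the left side is unbonded on the right side. C6-N1 drops to a single bond. The triple bond of the ylide stands as a double bond in the product, between the same carbon and nitrogen.

The ylide `Fc1ccc([C:4]#[N+:7][CH2-:2])cc1` carries a formal positive charge on N7 and a formal negative charge on C2, which is a methylene end. C4, the carbon that takes the new bond to C6, bears a para-fluorophenyl group. The imine `N#CC[N:1]=[CH2:6]` has a methylene end at C6, and its nitrogen N1 bears a cyanomethyl group. In the new bond C2-N1, that substituted nitrogen meets the formally negative end of the ylide. C6 carries two hydrogens and no other substituent, and C2 likewise.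

The product `N#CC[N:1]1[CH2:2][N:7]=[C:4](c2ccc(F)cc2)[CH2:6]1` is one molecule. All atoms of the two reactants stand in it. Its ring has five members and one double bond, and it holds no formal charge.

Throughout this class two molecules become one; both reaction energies are taken between the separate, relaxed molecules of the two sides, the reactant side's energy being taken off the product side's; geometries, harmonic frequencies and energies are all computed at B3LYP-D3(BJ)/def2-SVP in the gas phase. This step has an electronic reaction energy of -66.2 kcal/mol; with zero-point energy it stands at -60.5 kcal/mol: a correction of +5.7 kcal/mol. Zero-point energy is what vibrations hold even at absolute zero; where two molecules join, part of their translation and rotation turns into new vibrations, which add to the product side's zero-point energy. Across all classes, over 22,029 computed steps in which two molecules become one (none larger than 28 non-hydrogen atoms), the middle one of the corrections is +4.5 kcal/mol; four in five stay between +3.4 kcal/mol and +5.6 kcal/mol; so a step of no known class is estimated by its electronic reaction energy plus 4.5 kcal/mol, with 1.1 kcal/mol as the margin. That margin comes from the classes counted, most of them cycloadditions, and holds less often outside them. Counting this class alone, 45 steps give a median correction of +5.9 kcal/mol, four in five between +5.7 kcal/mol and +6.5 kcal/mol; the step told here stands at the lower end of that range. For a further step of the class: add 5.9 kcal/mol to its electronic reaction energy to obtain the one with zero-point energy; margin 0.6 kcal/mol (how far that range reaches from its median); the two margins come from how far the corrections scatter; the error of the level itself is in neither. For this step the count of molecules alone leads to -61.7 kcal/mol, the calculation to -60.5 kcal/mol: a gap of 1.2 kcal/mol, outside the count's margin of 1.1 kcal/mol. The class's rule yields -66.2 kcal/mol plus 5.9 kcal/mol, that is -60.3 kcal/mol, and leaves 0.2 kcal/mol to the computed -60.5 kcal/mol: inside the class's margin of 0.6 kcal/mol; the nearer estimate is the class's.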